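Two opposite formal charges sit on neighbouring atoms in the reactant of `FC(F)(F)CC[S@H+:5][SiH2-:6]>>FC(F)(F)CC[S:5][SiH3:6]`. Sulfur atom S5 bears the positive charge and three substituents: H5, Si6 and a chain of two methylene groups ending in a trifluoromethyl group. Silicon atom Si6, bonded directly to S5, bears the negative charge and two hydrogens. The step drawn here, read from left to right, is a shift of a hydrogen from sulfur to silicon in the Lewis adduct of a silylene with a single thiol molecule, the second half of the insertion into the S-H bond, computed in the gas phase. The migrating atom is H5, and its path runs between two directly bonded atoms: the S5-H5 bond breaks and the Si6-H5 bond forms. What is new in the product `FC(F)(F)CC[S:5][SiH3:6]` is the Si6-H5 bond: Si6 now bears three hydrogens, S5 bears two substituents, the chain and Si6, and both atoms are formally neutral. Electronic energies in the gas phase, barriers from the reactant at its lowest located minimum; both levels on geometries from B3LYP-D3(BJ)/def2-SVP. +1.3 kcal/mol: by so much this step's barrier moves from B3LYP-D3(BJ)/def2-SVP, 14.7 kcal/mol, to B3LYP-D3(BJ)/def2-TZVP, 16.0 kcal/mol. Its class, 141 steps computed alike, has a median of +1.1 kcal/mol for that change, with eight of ten from +0.3 kcal/mol to +1.5 kcal/mol: this step lies inside that span. Take what B3LYP-D3(BJ)/def2-SVP gives for the barrier of a next step computed alike, add the class's median, and the result estimates the B3LYP-D3(BJ)/def2-TZVP barrier within an allowance of 0.8 kcal/mol: the sum lay that near in eight of ten or more of the steps counted. This step's own barriers, 14.7 kcal/mol at B3LYP-D3(BJ)/def2-SVP and 16.0 kcal/mol at B3LYP-D3(BJ)/def2-TZVP, differ by 1.3 kcal/mol; the sum with the median, 15.8 kcal/mol, is 0.2 kcal/mol off, within the allowance. This step is one of the 141 steps counted.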